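Take the step as drawn, `Fc1ccc([N:8]=[N+:2]=[N-:6])cc1.O=[N+]([O-])c1ccc([N:1]=[C:7]=O)cc1>>O=[N+]([O-])c1ccc(-[n:1]2[n:6][n:2][n:8](-c3ccc(F)cc3)[c:7]2=O)cc1`, and ask which bonds have to be made and broken. You need two new bonds: N8-C7 forms and N6-N1 forms. N8-N2 drops to a single bond. C7-N1 drops to a single bond. Does any atom part from a neighbour it had? No: every pair joined on the left stays joined on the right, so you count two bonds formed and none lost. Now walk round the product. N1 carries the ring with the nitro group, N8 carries the ring with the fluorine, and C7 keeps its oxygen, so N1, N6, N2, N8 and C7 make up a five-membered ring. As drawn, from left to right, this step is a 1,3-dipolar cycloaddition of an organic azide to an isocyanate. At the saddle point the reacting atoms form a ring of five atoms.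

Where was that saddle point found? It was optimised at B3LYP-D3(BJ)/def2-SVP, along with the minima on both sides, and each other level you meet here is a single point on those geometries. So you have two open questions: how high is the barrier, and what number does each level give for it? The level is B3LYP-D3(BJ)/def2-SVP in the gas phase, the energies are given in electronic energy and a barrier is counted from the separated molecules, unless something else is named. The calculation finds a barrier of 19.9 kcal/mol in electronic energy above the separated molecules at B3LYP-D3(BJ)/def2-SVP in the gas phase. For the whole step it has a reaction energy of -26.4 kcal/mol in electronic energy between the separate, relaxed molecules of the two sides at B3LYP-D3(BJ)/def2-SVP in the gas phase.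

Start with the level that keeps the basis set, B3LYP/def2-SVP. What do you read there? On those geometries you find a barrier of 26.1 kcal/mol in electronic energy above the separated molecules at B3LYP/def2-SVP//B3LYP-D3(BJ)/def2-SVP in the gas phase. The step as a whole comes to a reaction energy of -19.6 kcal/mol in electronic energy between the separate, relaxed molecules of the two sides at B3LYP/def2-SVP//B3LYP-D3(BJ)/def2-SVP in the gas phase. Set against the geometry's own level, from B3LYP-D3(BJ)/def2-SVP to B3LYP/def2-SVP//B3LYP-D3(BJ)/def2-SVP the barrier, counted from the separated molecules, rises by 6.2 kcal/mol; both barriers are in electronic energy in the gas phase.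

Now a level with another name in both halves, M06-2X/def2-TZVP. What does it make of those geometries? You get a barrier of 27.1 kcal/mol in electronic energy above the separated molecules at M06-2X/def2-TZVP//B3LYP-D3(BJ)/def2-SVP in the gas phase. Beside it stands a reaction energy of -24.6 kcal/mol in electronic energy between the separate, relaxed molecules of the two sides at M06-2X/def2-TZVP//B3LYP-D3(BJ)/def2-SVP in the gas phase. As for the shift, from B3LYP-D3(BJ)/def2-SVP to M06-2X/def2-TZVP//B3LYP-D3(BJ)/def2-SVP the barrier, counted from the separated molecules, rises by 7.2 kcal/mol; both barriers are in electronic energy in the gas phase.

The remaining level is ωB97X-D/6-311+G(d,p). How does the step look there? On the same geometries you find a barrier of 24.4 kcal/mol in electronic energy above the separated molecules at ωB97X-D/6-311+G(d,p)//B3LYP-D3(BJ)/def2-SVP in the gas phase. For the whole step you read a reaction energy of -26.9 kcal/mol in electronic energy between the separate, relaxed molecules of the two sides at ωB97X-D/6-311+G(d,p)//B3LYP-D3(BJ)/def2-SVP in the gas phase. And the shift? From B3LYP-D3(BJ)/def2-SVP to ωB97X-D/6-311+G(d,p)//B3LYP-D3(BJ)/def2-SVP the barrier, counted from the separated molecules, rises by 4.5 kcal/mol; both barriers are in electronic energy in the gas phase.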